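Which bonds have to be made and broken in `[CH:8]#[N+:2][S-:5].O=C(Oc1ccccc1)[CH:6]=[CH2:9]>>O=C(Oc1ccccc1)[C@@H:6]1[CH:8]=[N:2][S:5][CH2:9]1`, and where does this step stand in its class?

The step drawn here, read from left to right, is a 1,3-dipolar cycloaddition of a nitrile sulfide to an alkene.

C8-C6 and S5-C9 have to be made, and these two are the new bonds of the product side; no bond between labelled atoms is broken outright. C6-C9 drops to a single bond, and C8-N2, drawn triple on the left, is drawn double on the right. On the left stand two molecules. The nitrile sulfide is a chain of three heavy atoms, C8, N2 and S5: C8 carries one hydrogen, N2 a formal positive charge and S5 a formal negative charge. The alkene has C9 as a methylene end; C6 carries one hydrogen and an ester group, whose single-bonded oxygen bears a phenyl ring. On the right stands one molecule, with a five-membered ring of three carbons, one nitrogen and one sulfur. The ring runs from C6 through C8, N2, S5 and C9 back to C6. C6 is drawn with a defined configuration, and N2 and S5 carry no formal charge.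

Both levels are run on one set of geometries, from B3LYP-D3(BJ)/def2-SVP; the comparison is of electronic energies in the gas phase; by reaction energy is meant the difference between the separate, relaxed molecules of the two sides. At M06-2X/def2-TZVP this step's reaction energy is -47.1 kcal/mol; at ωB97M-V/def2-TZVP it is -52.1 kcal/mol: a shift of -5.0 kcal/mol. In this class, with 792 steps counted, the shift has its median at -6.0 kcal/mol; -6.6 kcal/mol to -5.3 kcal/mol holds eight of ten; among those counted, this step lies over that span. With a further step of this class in hand, the class's rule gives that step's reaction energy at ωB97M-V/def2-TZVP as the one at M06-2X/def2-TZVP less 6.0 kcal/mol, allowing 0.7 kcal/mol (how far that span reaches from its median); the margin tells how well the one level can stand in for the other in this class, not how accurate either is. For this step the rule yields -47.1 kcal/mol less 6.0 kcal/mol, that is -53.1 kcal/mol; the value computed at ωB97M-V/def2-TZVP is -52.1 kcal/mol, a gap of 1.0 kcal/mol, outside the margin.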